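`C/[C:8](N)=[CH:3]\[C:5](N)=[O:9]`

One ring holds every bond change: at the saddle point C8, C3, C5 and O9 form a ring of four atoms. The step as drawn: `C/[C:8](N)=[CH:3]\[C:5](N)=[O:9]>>C[C:8]1(N)[O:9][C:5](N)=[CH:3]1`. In this step, as in every member of its class, a carbon-oxygen bond forms, a carbon-carbon single bond becomes a double bond, a carbon-carbon double bond becomes a single bond and a carbon-oxygen double bond becomes a single bond; the members are steps that start from one molecule, all from a public data set and recomputed here. Membership goes by the changing bonds and by which of them share an atom, not by what else the molecule bears; the largest member has 8 non-hydrogen atoms.

The reactant is one open-chain molecule, a primary amide whose carbonyl carbon is attached to a carbon-carbon double bond. C8 is the outer end of that double bond and bears a methyl group and an amino group. C3, the inner end, bears one hydrogen and is bonded to C5. C5 is the carbonyl carbon: it bears the amide's amino group and is doubly bonded to O9. O9 and C8 share no bond in the reactant; the chain O9, C5, C3, C8 links them. In the step C8-O9 forms, C8-C3 drops to a single bond, C5-C3 rises to a double bond and C5-O9 drops to a single bond. The product is a four-membered ring of one oxygen and three carbons. C8 is now saturated and bears the methyl group, the amino group and O9, while C5 is a ring alkene carbon that bears its amino group and O9.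

Measured from the minimum at the reactant end of the path, the two barriers share one level, B3LYP-D3(BJ)/def2-SVP in the gas phase, which also gave geometries and harmonic frequencies; in this class one molecule passes through the saddle point. To the electronic barrier is added the change in zero-point energy, the energy that a molecule's vibrations keep even at absolute zero. This step's barrier is 42.9 kcal/mol in electronic energy and 42.4 kcal/mol with zero-point energy: a correction of -0.5 kcal/mol. In the 108 steps counted for this class the median correction is -0.9 kcal/mol, four in five from -1.6 kcal/mol to -0.3 kcal/mol; this step's correction lies inside that range. On a further step of the class take 0.9 kcal/mol off the electronic barrier and keep a margin of 0.7 kcal/mol: that held in at least four of five counted steps. Tried on this step: 42.9 kcal/mol with 0.9 kcal/mol taken off comes to 42.0 kcal/mol; the calculation gives 42.4 kcal/mol: 0.4 kcal/mol off, inside the margin.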